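`C/[C:8](=[CH:2]/[C:5](c1ccncc1)=[O:6])[O:4][SiH:1](C)C`

Bonds to make and break: O6-Si1 forms and O4-Si1 breaks, in the reaction `C/[C:8](=[CH:2]/[C:5](c1ccncc1)=[O:6])[O:4][SiH:1](C)C>>C[C:8](/[CH:2]=[C:5](/c1ccncc1)[O:6][SiH:1](C)C)=[O:4]`. As drawn, from left to right, this step is a 1,5-shift of a silyl group between the two oxygens of a silyl enol ether of a 1,3-dicarbonyl compound.

Reactant, worked through from the drawing. The backbone is C8, C2, C5, with a methyl group on C8 and one hydrogen on C2. C8 and C2 share a carbon-carbon double bond, and C8 also carries O4, the enol oxygen. O4 holds the silicon, Si1, which bears one hydrogen and two methyl groups besides. C5 is a ketone carbon, double-bonded to O6, and its third substituent is a six-membered pyridine ring, attached through the ring carbon opposite the ring nitrogen. The pyridine ring has no bond that changes. As drawn, O4 and C5 stand on the same side of the C2-C8 double bond. Reading along the chain O4, C8, C2, C5, O6, the silicon starts on one end and has to reach the other.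

Four further bonds change order. C5-C2 rises to a double bond and C8-O4 rises to a double bond. O6-C5 drops to a single bond and C2-C8 drops to a single bond.

The product is again a silyl enol ether, now with Si1 on O6. C5 bears the pyridine ring and O6, and C8 is the ketone carbon, bearing O4 and the methyl group. C2 keeps its one hydrogen. As drawn, O6 and C8 stand on the same side of the C5-C2 double bond.

Gas phase, electronic energies, barriers from the reactant at its lowest located minimum; the geometries come from B3LYP-D3(BJ)/def2-SVP. +0.8 kcal/mol: by so much this step's barrier moves from B3LYP-D3(BJ)/def2-SVP, 6.5 kcal/mol, to B3LYP-D3(BJ)/def2-TZVP, 7.3 kcal/mol. In its class, 49 steps computed alike, the same change comes to +0.8 kcal/mol in the median and to between +0.2 kcal/mol and +1.5 kcal/mol in eight of ten: this step lies inside that span. The barrier at B3LYP-D3(BJ)/def2-SVP with the class's median added came within 0.7 kcal/mol of the barrier at B3LYP-D3(BJ)/def2-TZVP in eight of ten or more of these steps: allow for as much on a next step of the class. For this step too the sum came within the allowance: 7.3 kcal/mol, 0.0 kcal/mol from its barrier at B3LYP-D3(BJ)/def2-TZVP.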